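I start with the drawing: `C[C:8]#[CH:4].COc1ccc([S:2][OH:1])cc1>>COc1ccc([S@@:2](/[CH:4]=[CH:8]/C)=[O:1])cc1`. On the alkyne, C8 carries the methyl group and C4, the terminal carbon, carries a hydrogen. On the other molecule, S2 sits directly on a benzene ring with a methoxy group at the opposite ring position. S2 also carries O1, and O1 carries H1. Now the right side. S2 is bonded to C4, O1 stays on S2, and the former H1 sits on C8, the carbon with the methyl group. So C4-S2 forms, C8-H1 forms and O1-H1 breaks. That is two new bonds and one lost. C8-C4 is drawn triple on the left and double on the right, and S2-O1 goes from single to double. The step drawn here, read from left to right, is a syn addition of a sulfenic acid to an alkyne over five centres, giving the vinyl sulfoxide.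

What is open? How high is the saddle point of this step? How much energy lies between the two sides? How far do these numbers differ from one level to another?

I fix the geometries next. The saddle point and the minima on both sides were optimised at B3LYP-D3(BJ)/def2-SVP. Every other level I take up is a single point on those geometries. Barriers are counted from the separated molecules; unless something else is named they are given in electronic energy, in the gas phase, at B3LYP-D3(BJ)/def2-SVP.

I begin with the level of the geometries. The calculation has a barrier of 10.9 kcal/mol in electronic energy above the separated molecules at B3LYP-D3(BJ)/def2-SVP in the gas phase. For the whole step I note a -24.3 kcal/mol reaction energy in electronic energy between the separate, relaxed molecules of the two sides at B3LYP-D3(BJ)/def2-SVP in the gas phase.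

Now I keep the functional and change the basis set. This brings a barrier of 12.2 kcal/mol in electronic energy above the separated molecules at B3LYP-D3(BJ)/def2-TZVP//B3LYP-D3(BJ)/def2-SVP in the gas phase. In electronic energy in the gas phase, the change from B3LYP-D3(BJ)/def2-SVP to B3LYP-D3(BJ)/def2-TZVP//B3LYP-D3(BJ)/def2-SVP raises the barrier, counted from the separated molecules, by 1.3 kcal/mol. The two sides stand apart by a -30.6 kcal/mol reaction energy in electronic energy between the separate, relaxed molecules of the two sides at B3LYP-D3(BJ)/def2-TZVP//B3LYP-D3(BJ)/def2-SVP in the gas phase.

I move on to another functional, and I take its two basis sets one after the other. The saddle point of this step comes out with a barrier of 16.5 kcal/mol in electronic energy above the separated molecules at M06-2X/6-31G(d)//B3LYP-D3(BJ)/def2-SVP in the gas phase. In electronic energy in the gas phase, the change from B3LYP-D3(BJ)/def2-SVP to M06-2X/6-31G(d)//B3LYP-D3(BJ)/def2-SVP raises the barrier, counted from the separated molecules, by 5.6 kcal/mol. For the two sides I write down a -24.7 kcal/mol reaction energy in electronic energy between the separate, relaxed molecules of the two sides at M06-2X/6-31G(d)//B3LYP-D3(BJ)/def2-SVP in the gas phase.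

Then the second basis set. Here the step has a barrier of 17.5 kcal/mol in electronic energy above the separated molecules at M06-2X/def2-TZVP//B3LYP-D3(BJ)/def2-SVP in the gas phase. In electronic energy in the gas phase, the change from B3LYP-D3(BJ)/def2-SVP to M06-2X/def2-TZVP//B3LYP-D3(BJ)/def2-SVP raises the barrier, counted from the separated molecules, by 6.6 kcal/mol. The two sides come with a -25.7 kcal/mol reaction energy in electronic energy between the separate, relaxed molecules of the two sides at M06-2X/def2-TZVP//B3LYP-D3(BJ)/def2-SVP in the gas phase.

One level remains, a third functional. On the same structures I find a barrier of 16.2 kcal/mol in electronic energy above the separated molecules at ωB97X-D/def2-TZVP//B3LYP-D3(BJ)/def2-SVP in the gas phase. In electronic energy in the gas phase, the change from B3LYP-D3(BJ)/def2-SVP to ωB97X-D/def2-TZVP//B3LYP-D3(BJ)/def2-SVP raises the barrier, counted from the separated molecules, by 5.3 kcal/mol. The last entry for the two sides is a -30.6 kcal/mol reaction energy in electronic energy between the separate, relaxed molecules of the two sides at ωB97X-D/def2-TZVP//B3LYP-D3(BJ)/def2-SVP in the gas phase.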